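`CO[C:4]1=[CH:7][CH:1]=[CH:8]C1.C[N:2]=[O:6]`

I start with the bonds. C4-N2 forms. C8-O6 forms. These two new bonds join `COC1=CC=CC1` to `C[N:2]=[O:6]`. I check the labels on `CO[C:4]1=[CH:7][CH:1]=[CH:8]C1`. C4 bears the methoxy group and is double-bonded to C7. C7 is joined to C1 by a single bond. C1 is double-bonded to C8. So the two ends of the diene are C4 and C8, and each end takes one atom of the nitroso group.

Now the bonds inside. C4-C7 drops to a single bond. C1-C8 drops to a single bond. C7-C1 rises to a double bond. N2-O6 drops to a single bond. I write the product: `CO[C@@:4]12C[C@@H:8]([CH:1]=[CH:7]1)[O:6][N:2]2C`. N2 keeps its methyl group and sits on the carbon with the methoxy group. O6 sits on C8. The ring methylene bridges C4 and C8.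

At the saddle point the reacting atoms form a ring of six atoms, and its shape is exo. I count them: C4, C7, C1, C8, O6, N2. Good.

How high is the saddle point? I need a convention before any number: energies are given in electronic energy at B3LYP-D3(BJ)/def2-SVP in the gas phase, unless something else is named, and a barrier is counted from the separated molecules. This is also the level at which the saddle point and the minima on both sides were optimised; every other level is a single point on those geometries. The calculation finds an 11.8 kcal/mol barrier in electronic energy above the separated molecules at B3LYP-D3(BJ)/def2-SVP in the gas phase. For the whole step it has a reaction energy of -17.6 kcal/mol in electronic energy between the separate, relaxed molecules of the two sides at B3LYP-D3(BJ)/def2-SVP in the gas phase.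

How does the number differ from level to level? I take the levels by name.

Same functional name, other basis set. Here going from B3LYP-D3(BJ)/def2-SVP to B3LYP-D3(BJ)/def2-TZVP//B3LYP-D3(BJ)/def2-SVP, in electronic energy in the gas phase, raises the barrier, counted from the separated molecules, by 4.8 kcal/mol. That leaves a 16.5 kcal/mol barrier in electronic energy above the separated molecules at B3LYP-D3(BJ)/def2-TZVP//B3LYP-D3(BJ)/def2-SVP in the gas phase. The step itself comes out with a reaction energy of -11.1 kcal/mol in electronic energy between the separate, relaxed molecules of the two sides at B3LYP-D3(BJ)/def2-TZVP//B3LYP-D3(BJ)/def2-SVP in the gas phase.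

Next, two other levels in the starting basis set. For one, going from B3LYP-D3(BJ)/def2-SVP to PBE0-D3(BJ)/def2-SVP//B3LYP-D3(BJ)/def2-SVP, in electronic energy in the gas phase, lowers the barrier, counted from the separated molecules, by 1.7 kcal/mol. For the other, going from B3LYP-D3(BJ)/def2-SVP to ωB97X-D/def2-SVP//B3LYP-D3(BJ)/def2-SVP, in electronic energy in the gas phase, raises the barrier, counted from the separated molecules, by 5.1 kcal/mol.

Now the remaining pair of levels. For one of them, going from B3LYP-D3(BJ)/def2-SVP to M06-2X/6-311+G(d,p)//B3LYP-D3(BJ)/def2-SVP, in electronic energy in the gas phase, raises the barrier, counted from the separated molecules, by 6.5 kcal/mol. On the same geometries I get an 18.3 kcal/mol barrier in electronic energy above the separated molecules at M06-2X/6-311+G(d,p)//B3LYP-D3(BJ)/def2-SVP in the gas phase. Its companion number is a reaction energy of -19.7 kcal/mol in electronic energy between the separate, relaxed molecules of the two sides at M06-2X/6-311+G(d,p)//B3LYP-D3(BJ)/def2-SVP in the gas phase.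

One level is left. There, going from B3LYP-D3(BJ)/def2-SVP to M06-2X/def2-TZVP//B3LYP-D3(BJ)/def2-SVP, in electronic energy in the gas phase, raises the barrier, counted from the separated molecules, by 8.6 kcal/mol. I note a reaction energy of -18.4 kcal/mol in electronic energy between the separate, relaxed molecules of the two sides at M06-2X/def2-TZVP//B3LYP-D3(BJ)/def2-SVP in the gas phase. And for the saddle point I write down a 20.4 kcal/mol barrier in electronic energy above the separated molecules at M06-2X/def2-TZVP//B3LYP-D3(BJ)/def2-SVP in the gas phase.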